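At the reactant end of the path, before any bond has started to change, the molecule is an azide on a pyridine ring, and the whole step reads `FC(F)(F)c1cccc(-c2cc[n:9][c:4]([N:3]=[N+:8]=[N-:5])c2)c1>>FC(F)(F)c1cccc(-c2cc[n:9]3[n:5][n:8][n:3][c:4]3c2)c1`. The step drawn here, read from left to right, is an azide-tetrazole ring closure.

The reactant, `FC(F)(F)c1cccc(-c2cc[n:9][c:4]([N:3]=[N+:8]=[N-:5])c2)c1`, is a single molecule, and the product has the same atoms, so the two ends of the path are isomers. The ring nitrogen of the pyridine is N9, and its neighbour C4 carries the azide through N3. From C4 the chain runs to N3, then to the central N8, which bears the formal positive charge, and out to the terminal N5, which bears the formal negative charge. N9 carries no substituent, and its other neighbour in the ring is an unsubstituted carbon. The other ring neighbour of C4 is also an unsubstituted carbon. The next atom round the ring bears a phenyl ring, and this position is para to N9 and meta to C4. The phenyl ring in turn carries a trifluoromethyl group, meta to the bond that joins the two rings. Neither the phenyl ring nor the trifluoromethyl group stands on a reacting atom.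

The chain bends back onto the ring nitrogen, and its terminal atom makes the new connection. N9-N5 is the one bond that forms, and in the drawing no bond breaks. C4-N3, a single bond in the azide as drawn, gains double-bond character. N8-N5, a double bond in the azide as drawn, loses bond order. The product is `FC(F)(F)c1cccc(-c2cc[n:9]3[n:5][n:8][n:3][c:4]3c2)c1`. It has a five-membered ring of four nitrogens and one carbon, fused to the six-membered ring of the former pyridine along a shared bond. The two formal charges of the azide are absent from the drawn product, and N9 now has three ring bonds. The phenyl ring and its trifluoromethyl group pass through the step unchanged in their connections, still attached at the same ring carbon.

Energies are electronic, at B3LYP-D3(BJ)/def2-SVP in the gas phase, counted from the minimum at the reactant end of the path; how far a bond has come means the share made of its change in Wiberg bond order between the path's two ends. The step has a barrier of 20.7 kcal/mol and a reaction energy of +1.6 kcal/mol. The saddle point has N9-N5 at 1.98 Å (bond order 0.45). There the forming bond has come 37% of its way; in its class, 382 steps computed alike, the median is 36% and eight of ten lie between 23% and 39%: this step lies inside that span. These steps split at their median reaction energy, +0.9 kcal/mol: the half with the lower reaction energies has its saddle points at a median of 25%, the other half at 38%: in this class the bonds have come less far at the saddle points of the steps with the lower reaction energies; this step is of the half with the higher reaction energies. Its class beside two others computed alike, in the order of their median reaction energies; each gives that median and the median of how far the bonds have come at the saddle points: a 1,3-dipolar cycloaddition of a nitrile imine to an alkene, 273 steps: -56.0 kcal/mol, 23%; a [2+2] cycloaddition of two ketenes to a cyclobutane-1,3-dione, 68 steps: -27.8 kcal/mol, 39%; this step's class, 382 steps: +0.9 kcal/mol, 36%. In this step's class the bonds have come within 13 points of the class's median in eight of ten or more of the steps: so much to allow for on a next step of the class; less far the lower that next step's reaction energy. With the geometries unchanged, a better level, ωB97M-V/def2-TZVP, gives this step a reaction energy of -3.9 kcal/mol. In electronic energy the step is therefore downhill, not uphill. At ωB97M-V/def2-TZVP the median reaction energy for this step's class would be about -5 kcal/mol in place of +0.9 kcal/mol, so over half of the steps counted for it are downhill, not uphill.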